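Start with the groups on the reacting atoms, as the drawing gives them: `C[C:6]#[N+:8][CH2-:3].C[C:4]#[C:7]C1CCC1>>C[C:6]1=[N:8][CH2:3][C:4](C)=[C:7]1C1CCC1`. On the left stands `[CH2-:3][N+:8]#[C:6]C`. Its reacting part is a row of three atoms: C6, N8 and C3. C6 carries a methyl group and has a triple bond to N8. N8 carries the formal plus charge and has no group of its own. C3 is a methylene end with the formal minus charge, and it is the one reacting carbon with no carbon group on it.

The other molecule is `C[C:4]#[C:7]C1CCC1`. Its triple bond joins C4 and C7. C4 carries a methyl group, and C7 carries a cyclobutyl group. That group is a ring of four carbons.

As drawn, from left to right, this step is a 1,3-dipolar cycloaddition of a nitrile ylide to an alkyne.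

Two bonds form as drawn, C6-C7 and C3-C4. C7-C4, a triple bond on the left, is drawn as a double bond on the right, and the same goes for C6-N8. The product is drawn with a five-membered ring. Inside that ring, N8 stands between C6 and C3, and the methyl group on C4 and the cyclobutyl group on C7 stay where they were.

The level is B3LYP-D3(BJ)/def2-SVP in the gas phase and the energies are given in electronic energy, unless something else is named; a barrier is counted from the complex of the two partners. For the bonds, the charges are IAO charges and the bond orders are of Wiberg's kind, in the IAO basis.

The atoms to look at are C6 and C7, and C3 and C4. 1% into the stretch of the path in which the bonds change, the electronic energy at B3LYP-D3(BJ)/def2-SVP in the gas phase stands at 8.8 kcal/mol above the complex of the two partners; C6-C7 is 2.71 Å long (bond order 0.06), C3-C4 is 2.85 Å long (0.05).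

Where does the transition state lie? The transition state lies at 28% of the stretch of the path in which the bonds change.

How high does the energy stand there? The calculation finds a barrier of 12.7 kcal/mol in electronic energy above the complex of the two partners at B3LYP-D3(BJ)/def2-SVP in the gas phase. Beside it stands a barrier of 14.0 kcal/mol in electronic energy above the complex of the two partners at ωB97M-V/def2-TZVP//B3LYP-D3(BJ)/def2-SVP in the gas phase.

How much of their change in bond order have the two forming bonds made at that point? The two forming bonds have made 19% of their change in bond order at the transition state, on average: by that measure (under 40% early, over 60% late) it is early; where it lies on the way, in per cent of the stretch, is another measure. The path runs in one stage.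

Then back to C6-C7 and C3-C4, the two new bonds. 97% into the stretch of the path in which the bonds change, the electronic energy at B3LYP-D3(BJ)/def2-SVP in the gas phase stands at 60.0 kcal/mol below the complex of the two partners; C6-C7 is 1.69 Å long (bond order 0.96), C3-C4 is 1.54 Å long (0.99). The point at 97% of that stretch is not the path's end: its energy stands 24.6 kcal/mol above the minimum at the product end of the path. The step has a reaction energy in electronic energy between the minima at the two ends of the path at B3LYP-D3(BJ)/def2-SVP in the gas phase that comes to -84.6 kcal/mol.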